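Look at the reactant with me, `O=C(O)[C@]1([NH+:7]=[CH2:5])C[CH-:8]1`, and start where the forecaster started. The forecaster thought of two opposite formal charges sitting inside one small molecule and expected them to collapse onto each other.

What do the drawn structures tell you? C8 is a ring carbon of the cyclopropane and carries the negative formal charge. C5 is the methylene end of the carbon-nitrogen double bond, and N7 carries the positive formal charge. N7 is attached to the quaternary ring carbon, which also bears the carboxylic acid group. In the product, `O=C(O)C12C[CH:8]1[CH2:5][NH:7]2`, C8-C5 forms, and C5-N7 drops to a single bond. Both formal charges are gone. The new ring has four members and shares an edge with the cyclopropane.

How did the reasoning go from there? The forecaster reasoned that nothing surrounds the molecule to soften either charge, so the two ends should pull hard on each other. It reasoned that the carbanion has no neighbouring group to steady it, and that neither partner would resist bonding. The carboxylic acid group was thought to be a spectator. The forecaster judged the cost to be mainly geometric: C8 would have to pyramidalise toward C5, and the two carbons would have to be brought within bonding range. The climb was therefore expected to be very small. The top should come while the two carbons are still apart, with the carbon-nitrogen double bond expected to be essentially intact.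

Now to the calculation, geometry before energy. Where do the two carbons stand at the top? The optimised saddle point has C8-C5 at 2.37 Å at the transition state, against C8-C5 at 1.53 Å at the product end of the path. On that distance, the blind forecast of 2.35 Å for C8-C5 at the transition state came out 0.02 Å too short, which counts as a hit.

How far have the bonds come? A word on terms: by bond order is meant the Wiberg bond order in the IAO basis, by charge the IAO charge, at B3LYP-D3(BJ)/def2-SVP. The saddle point shows a bond order of 0.50 for C8-C5 at the transition state and a bond order of 1.39 for C5-N7. By that measure, C5-N7 has less double-bond character at the top than the forecaster expected. As a share of the way, C8-C5 stands at 39% of its change in bond order. The charges belong here as well: you find C8 with a charge of -0.48 e at the reactant end of the path and C8 with a charge of -0.36 e at the transition state. For the shape of the path, the path runs in one stage. The blind forecast that the transition state would be early holds: the saddle point is early.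

What remains is the energy, and you need the convention: what follows is electronic energy at ωB97M-V/def2-TZVP on geometries from B3LYP-D3(BJ)/def2-SVP in the gas phase wherever nothing else is named, with each barrier counted from the minimum at the reactant end of the path. From one end of the path to the other, the calculation finds a -46.2 kcal/mol reaction energy in electronic energy between the minima at the two ends of the path at ωB97M-V/def2-TZVP//B3LYP-D3(BJ)/def2-SVP in the gas phase. How high is the climb? One functional yields a barrier in electronic energy above the minimum at the reactant end of the path at M06-2X/def2-TZVP//B3LYP-D3(BJ)/def2-SVP in the gas phase that comes to 13.0 kcal/mol. The reference value is a barrier in electronic energy above the minimum at the reactant end of the path at ωB97M-V/def2-TZVP//B3LYP-D3(BJ)/def2-SVP in the gas phase that comes to 11.3 kcal/mol. Set against that figure, the blind forecast of 5.0 kcal/mol for the barrier in electronic energy above the minimum at the reactant end of the path at ωB97M-V/def2-TZVP//B3LYP-D3(BJ)/def2-SVP in the gas phase came out 6.3 kcal/mol too low.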